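Methyl groups sit on both ring carbons of the left-hand molecule, a hydroxyl group sits on one of them, and the ring holds an oxygen-oxygen link: `C[C@:6]1([OH:5])O[O:9][C@@H:7]1C>>C[C:6]1([C@H:7](C)[OH:5])O[O:9]1`. The steps of one class all share one pattern of changing bonds between the same elements; in this step two carbon-oxygen bonds form and two carbon-oxygen bonds break; the members are steps that start from one molecule, taken from two public data sets and computed anew. Of a structure only the changing bonds, and which of them have an atom in common, decide on membership; 9 non-hydrogen atoms is the largest member's size. The reactant is a dioxetane: a four-membered ring of C6, C7, O9 and an unlabelled oxygen, which is bonded to C6 and O9. C6 bears a methyl group and the hydroxyl oxygen O5, and has no hydrogen. C7 bears a methyl group and one hydrogen. In this step C6-O5 breaks, C7-O9 breaks, C6-O9 forms and C7-O5 forms. The two bonds that break have no atom in common, and neither do the two that form; each forming bond shares one atom with each breaking bond. The product is a dioxirane: the new ring has three members, C6, O9 and the unlabelled oxygen. C7 now stands outside that ring and bears the hydroxyl oxygen O5, a methyl group and one hydrogen, and C6 bears a methyl group and that side chain. In the reactant C6 and C7 are both drawn with a defined configuration; in the product C7 alone is. On geometries from B3LYP-D3(BJ)/def2-SVP throughout: electronic energies in the gas phase, with barriers from the minimum at the reactant end of the path. At B3LYP-D3(BJ)/def2-SVP this step's barrier is 73.1 kcal/mol, at ωB97M-V/def2-TZVP 74.5 kcal/mol: a move by +1.4 kcal/mol. Its class, 127 steps computed alike, has a median of +3.4 kcal/mol for that change, with eight of ten from +0.9 kcal/mol to +5.3 kcal/mol: this step lies inside that span. An estimate for a next step of the class computed alike: its barrier at B3LYP-D3(BJ)/def2-SVP and the class's median on top, 2.5 kcal/mol either way, for the barrier at ωB97M-V/def2-TZVP; eight of ten or more of the counted steps bear that out. Taken as it is, this step's barrier at B3LYP-D3(BJ)/def2-SVP misses the one at ωB97M-V/def2-TZVP by 1.4 kcal/mol; adding the median gives 76.5 kcal/mol and leaves 2.0 kcal/mol: within the allowance; here the barrier at B3LYP-D3(BJ)/def2-SVP taken as it is lies nearer than the sum. This step is one of the 127 steps counted.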